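What sits on and next to the reacting atoms can be read off the reaction as drawn, `C[C:4](C)(O)[C:2](=O)/[CH:7]=[CH:8]/O>>C[C:4](C)(O)[C@H:8](O)[CH:7]=[C:2]=O`. A class means here the same pattern of bonds that form, break or change their order, between the same elements; its members are steps of two public data sets, computed anew.

What does C4 carry in the reactant? It is a tertiary carbon with two methyl groups and a hydroxyl group, and its fourth bond goes to C2. No hydrogen stands on it.

What lies at the other end of that bond? C2 is a ketone carbon, double-bonded to its oxygen, with C4 on one side and C7 on the other. It bears no hydrogen either.

What comes beyond the ketone? C7 and C8 share a carbon-carbon double bond, and each bears one hydrogen. C8 also carries a hydroxyl group. That end of the molecule is an enol, attached through C7 to the ketone carbon.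

How far apart are the atoms that become bonded? C4 and C8 stand three bonds apart in the reactant, with C2 and C7 between them. The reactant is an open chain.

Which bonds change? C4-C8 forms. C4-C2 breaks. C2-C7 rises to a double bond. C8-C7 drops to a single bond. No bond to hydrogen stands among the changes, and both hydroxyl groups stay on the carbons that bear them in the reactant.

What shape do the reacting atoms take on the path? At the saddle point, C4, C2, C7 and C8 form a ring of four atoms.

What is new in the product? It is a ketene: C2 now bears its oxygen and C7 by double bonds, and C8 has become a stereocentre that holds a hydrogen, a hydroxyl group, C7 and C4.

Electronic energies in the gas phase, barriers from the minimum at the reactant end of the path; both levels on geometries from B3LYP-D3(BJ)/def2-SVP.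

78.9 kcal/mol at M06-2X/def2-TZVP, 79.7 kcal/mol at ωB97M-V/def2-TZVP: this step's barrier moves by +0.8 kcal/mol between the two.

For that change the class's median is +0.4 kcal/mol over 808 steps computed alike; eight of ten lie between -1.1 kcal/mol and +2.2 kcal/mol; this step lies inside that span.

A small median move, +0.4 kcal/mol: what counts on a next step of this class computed alike is the allowance, 1.8 kcal/mol around the barrier at M06-2X/def2-TZVP with the median added: it held in eight of ten or more of these steps.

On this step itself 78.9 kcal/mol with the median added gives 79.3 kcal/mol, 0.4 kcal/mol from the 79.7 kcal/mol at ωB97M-V/def2-TZVP: within that allowance; with nothing added the two barriers lie 0.8 kcal/mol apart; this step is itself among the 808 steps counted.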